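The question is how high the barrier of this step stands, how long the forming bonds are at the transition state and how that transition state looks. The forecaster could see the structures, the bonds that change, the level and the medium, and it could see no number of the calculation.

The reaction is `C[CH:5]=[N+:2]=[N-:6].c1ccc(CC[C:1]#[CH:7])cc1>>C[C@H:5]1[N:2]=[N:6][C:1](CCc2ccccc2)=[CH:7]1`. As drawn, from left to right, this step is a 1,3-dipolar cycloaddition of a diazo compound to an alkyne. Partner A is `C[CH:5]=[N+:2]=[N-:6]`, which bears N2, C5 and N6, and partner B is `[CH:7]#[C:1]CCc1ccccc1`, which bears C1 and C7. C5 bears a methyl group and a hydrogen and is joined to N2, and N2 is joined to the end nitrogen N6. C1 bears the chain that ends in a phenyl ring, and C7 bears a hydrogen. Two bonds form, C5-C7 and N6-C1. C5, N2, N6, C1 and C7 make up the five-membered ring of the product, C5-N2 drops to a single bond, and C7-C1 drops from a triple to a double bond.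

The forecaster reasoned that the methyl group on C5 would push electron density into that end of the dipole. It reasoned that C5 would be the nucleophilic end and that the unsubstituted alkyne end C7 would be its natural site. The forecaster expected C5-C7 to be the shorter contact at the transition state, and it expected N6-C1 to be the longer one, reaching toward the internal carbon that carries the chain. For the energy, the forecaster reasoned that the alkyne would offer no electron-withdrawing group to lower its orbitals. It expected the methyl group to raise the donor orbital of the dipole only modestly. It reasoned that bending the linear alkyne and the linear diazo unit toward the ring would cost energy as well. The forecaster inferred a barrier from these costs, counted from the weak complex of the two partners. The forecaster reasoned that the forming bonds would still be long and the partners nearly undistorted at the transition state, so it expected an early transition state.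

Now to the calculation, geometry ahead of energy. The path runs in one stage. The optimised saddle point has a C5-C7 distance of 2.23 Å at the transition state. The forecast of 2.22 Å for C5-C7 turned out 0.01 Å too short, which counts as a hit. On the nitrogen side it has an N6-C1 distance of 2.38 Å. The forecast of 2.48 Å for N6-C1 turned out 0.10 Å too long, which counts as a hit. For scale, the closed ring has a C5-C7 distance of 1.49 Å at the product end of the path and an N6-C1 distance of 1.44 Å.

By bond order is meant the Wiberg bond order in the IAO basis, by charge the IAO charge, at B3LYP-D3(BJ)/def2-SVP. How far have the forming bonds come? C5-C7 stands at 30% of its change in bond order at the transition state, and N6-C1 stands at 21% of its change in bond order. The underlying values are a bond order of 0.31 for C5-C7 and a bond order of 0.23 for N6-C1. The bonds inside the partners show a bond order of 1.31 for C5-N2, a bond order of 2.57 for C7-C1 and a bond order of 2.28 for N2-N6. On average the two forming bonds stand at 26% of their change in bond order. The blind forecast that the transition state would be early holds: this is an early transition state.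

Charge passes between the molecules as well: partner A has given up 0.10 e of charge at the transition state, and partner B has taken up 0.10 e of charge at the transition state.

The energies come next. Here the level is ωB97M-V/def2-TZVP//B3LYP-D3(BJ)/def2-SVP in the gas phase, energies are told in electronic energy and a barrier is measured from the complex of the two partners, save where something else is named. The frontier orbitals of the two molecules start with the HOMO of partner A at -5.7 eV at B3LYP-D3(BJ)/def2-SVP and the HOMO of partner B at -6.7 eV at B3LYP-D3(BJ)/def2-SVP. Facing them stand the LUMO of partner A at -1.2 eV at B3LYP-D3(BJ)/def2-SVP and the LUMO of partner B at -0.2 eV at B3LYP-D3(BJ)/def2-SVP. Across the two pairings, the gap from the HOMO of partner A to the LUMO of partner B at B3LYP-D3(BJ)/def2-SVP, 5.5 eV, and the gap from the HOMO of partner B to the LUMO of partner A at B3LYP-D3(BJ)/def2-SVP, 5.5 eV, are about the same.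

What does it cost to bend the two molecules into their saddle-point shapes? The electronic distortion energy of partner A at B3LYP-D3(BJ)/def2-SVP in the gas phase, 16.2 kcal/mol, is larger than that of partner B, 8.9 kcal/mol. Against this stands an electronic interaction energy of -14.4 kcal/mol between the two distorted partners at the transition state at B3LYP-D3(BJ)/def2-SVP in the gas phase. The 16.2 kcal/mol of electronic energy to distort partner A, the 8.9 kcal/mol of electronic energy to distort partner B and the electronic interaction energy of -14.4 kcal/mol between them add up to the barrier of 10.7 kcal/mol in electronic energy above the separated molecules at B3LYP-D3(BJ)/def2-SVP in the gas phase.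

Over the path as a whole, the calculation gives a reaction energy that comes to -52.3 kcal/mol between the minima at the two ends of the path, in electronic energy at ωB97M-V/def2-TZVP//B3LYP-D3(BJ)/def2-SVP in the gas phase. The height that the question asks for comes out as a barrier of 20.5 kcal/mol above the complex of the two partners, in electronic energy at ωB97M-V/def2-TZVP//B3LYP-D3(BJ)/def2-SVP in the gas phase. The blind forecast of 15.5 kcal/mol for the barrier in electronic energy above the complex of the two partners at ωB97M-V/def2-TZVP//B3LYP-D3(BJ)/def2-SVP in the gas phase turned out 5.0 kcal/mol too low.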